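Which bonds change when this oxygen-containing ring takes up a chlorinated alkene, and what does the path between the two sides look like?

Let us take it slowly and start at the reactant end, with the two molecules just as they are drawn. One is `O=c1o[cH:5][cH:3][cH:9][cH:4]1`, a six-membered ring of five carbons and one oxygen. The carbon next to the ring oxygen on one side carries the carbonyl group. On the other side of that oxygen stands C5, and from C5 the ring runs on through C3, C9 and C4 back to the carbonyl carbon. Drawn with localised bonds, C5 and C3 share a double bond, and so do C9 and C4. The other molecule is `C[C:1](C)=[CH:6]Cl`: C1 carries two methyl groups and is double-bonded to C6, which carries the chlorine and one hydrogen.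

Now put both sides next to each other: `O=c1o[cH:5][cH:3][cH:9][cH:4]1.C[C:1](C)=[CH:6]Cl>>C[C:1]1(C)[C@@H:5]2OC(=O)[C@@H:4]([CH:9]=[CH:3]2)[C@H:6]1Cl`. The step drawn here, read from left to right, is a Diels-Alder reaction of a 2-pyrone with an alkene.

Read the right-hand side atom by atom. Two bonds form, C4-C6 and C5-C1. C1 keeps both methyl groups and C6 keeps its chlorine, and these two carbons now link C4 to C5. The carbonyl carbon and the ring oxygen stay in place as another link between C4 and C5, and C9 and C3 form a third. In the drawing, C9-C3 rises to a double bond, while C4-C9, C3-C5 and C6-C1 each drop to a single bond.

To follow this along the path, we need two conventions. Barriers are counted from the complex of the two partners; unless something else is named they are given in electronic energy, in the gas phase, at B3LYP-D3(BJ)/def2-SVP. Also, by bond order is meant the Wiberg bond order in the IAO basis.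

Keep your eye on the pairs C4 and C6, and C5 and C1. 3% into the stretch of the path in which the bonds change, the electronic energy at B3LYP-D3(BJ)/def2-SVP in the gas phase stands at 14.3 kcal/mol above the complex of the two partners; C4-C6 is 2.65 Å long (bond order 0.05), C5-C1 is 2.60 Å long (0.06).

Where does the transition state lie? The transition state comes at 47% of the stretch of the path in which the bonds change. Judged by how far the bond changes have come at the transition state, 41% on average (under 40% early, over 60% late), the transition state is central; the per cent of the stretch says where it lies on the way, which is another measure. The path runs in one stage.

How high does the transition state stand? Its climb comes out as a barrier of 28.6 kcal/mol in electronic energy above the complex of the two partners at B3LYP-D3(BJ)/def2-SVP in the gas phase. Beside it stands a barrier of 30.9 kcal/mol in electronic energy above the complex of the two partners at ωB97M-V/def2-TZVP//B3LYP-D3(BJ)/def2-SVP in the gas phase.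

Now return to the two new bonds, C4-C6 and C5-C1. 75% into the stretch of the path in which the bonds change, the electronic energy at B3LYP-D3(BJ)/def2-SVP in the gas phase stands at 15.5 kcal/mol above the complex of the two partners; C4-C6 is 1.97 Å long (bond order 0.72), C5-C1 is 1.85 Å long (0.77).

The point at 75% of that stretch is not the path's end: its energy stands 29.0 kcal/mol above the minimum at the product end of the path. For the step as a whole, the calculation gives a reaction energy of -13.5 kcal/mol in electronic energy between the minima at the two ends of the path at B3LYP-D3(BJ)/def2-SVP in the gas phase. This step's reaction energy is better taken from ωB97M-V/def2-TZVP, which on the same geometries gives -21.0 kcal/mol.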